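As drawn, the diazo compound `C[C:8](C)=[N+:4]=[N-:5]` has two methyl groups on its carbon C8. C8 is joined to N4, and N4 to the terminal nitrogen N5, which carries no group at all. The internal alkyne `C[C:7]#[C:1]C1CCC1` has a triple bond between C7 and C1. C7 carries a methyl group, and C1 carries a cyclobutyl group, a four-membered ring attached through one of its ring carbons. Every group that stands on C1, C7 or C8 is a saturated carbon group.

The two ends of the diazo chain, C8 and N5, must each find a partner on the alkyne, and the alkyne offers two carbons, which allows two pairings. Path 2 is drawn as `C[C:8](C)=[N+:4]=[N-:5].C[C:7]#[C:1]C1CCC1>>C[C:8]1(C)[N:4]=[N:5][C:7](C)=[C:1]1C1CCC1`: C8-C1 forms and N5-C7 forms, and the product is `CC1=C(C2CCC2)C(C)(C)N=N1`. Path 1 is drawn as `C[C:8](C)=[N+:4]=[N-:5].C[C:7]#[C:1]C1CCC1>>C[C:8]1(C)[N:4]=[N:5][C:1](C2CCC2)=[C:7]1C`: C8-C7 forms and N5-C1 forms, and the product is `C[C:7]1=[C:1](C2CCC2)[N:5]=[N:4][C:8]1(C)C`. Each path makes one carbon-carbon bond and one carbon-nitrogen bond. Each product has a ring of five atoms, with two nitrogens side by side and a ring carbon bearing two methyl groups. In both paths C8-N4 drops to a single bond and C1-C7 drops to a double bond. In the product of path 2 the cyclobutyl group stands on the ring carbon next to C8; in the product of path 1 it stands on the ring carbon next to N5.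

The forecaster reasoned from the structures alone that methyl and cyclobutyl would both release electrons weakly and leave the triple bond without any meaningful polarization. It reasoned that the choice should then come down to the room that the groups at the forming bonds would leave one another. The forecaster judged that C8 would be the most encumbered reacting atom and that N5 would be comparatively exposed. Path 2 would bring C8 up to C1, and three alkyl groups would then meet on one side of the transition structure. Path 1 would pair C8 with C7 and N5 with C1, and that should keep the larger groups apart across the forming ring. The forecaster expected that path 1 would have the lower barrier.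

The setting, unless another is named: electronic energy, ωB97M-V/def2-TZVP//B3LYP-D3(BJ)/def2-SVP, the gas phase, with a barrier measured from the separated molecules. Concerning the two barriers, the blind forecast that path 1 would have the lower barrier does not hold: the barrier in electronic energy above the separated molecules at ωB97M-V/def2-TZVP//B3LYP-D3(BJ)/def2-SVP in the gas phase on path 2, 15.2 kcal/mol, and that on path 1, 15.0 kcal/mol, are about the same.

The transition states come next, and with them the bonds under construction. By bond order is meant the Wiberg bond order in the IAO basis, at B3LYP-D3(BJ)/def2-SVP. How far have the two new bonds come on each path? Along the route to `C[C:7]1=[C:1](C2CCC2)[C:8](C)(C)[N:4]=[N:5]1`, C8-C1 has made 27% of its change in bond order at the transition state of path 2, and N5-C7 has made 23% of its change in bond order. Along the route to `C[C:7]1=[C:1](C2CCC2)[N:5]=[N:4][C:8]1(C)C`, C8-C7 has made 28% of its change in bond order at the transition state of path 1, and N5-C1 has made 23% of its change in bond order. Set side by side, the two paths are about the same in the mean share of their change in bond order that the two forming bonds have made and the synchronicity, all at the transition state. As for position, the transition state is early in both paths.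

The gap between the barriers can now be stated directly: the barrier in electronic energy above the separated molecules at ωB97M-V/def2-TZVP//B3LYP-D3(BJ)/def2-SVP in the gas phase of path 1 and that of path 2 lie 0.2 kcal/mol apart, which counts as about the same. On these two barriers, path 1 and path 2 lie too close to name a winner. The two products can be compared as well, and here the reaction energy in electronic energy between the separate, relaxed molecules of the two sides at ωB97M-V/def2-TZVP//B3LYP-D3(BJ)/def2-SVP in the gas phase on path 1, -60.4 kcal/mol, is lower than that on path 2, -58.7 kcal/mol. The two barriers can be read once more at the geometry's own level: the barrier in electronic energy above the separated molecules at B3LYP-D3(BJ)/def2-SVP in the gas phase on path 2, 12.4 kcal/mol, and that on path 1, 12.3 kcal/mol, are about the same.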